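A: In `C#[C:7][CH2:3][OH:8].N[C:2](O)=[O:1]>>[O:8]=[CH2:3].C#[C:7][C:2](N)(O)[OH:1]`, C7-C2 and H8-O1 have to be made while C3-C7 and O8-H8 have to be broken: how far apart do two kinds of calculation put the barrier of such a step, and what do I allow for on a next step of the same sort?

B: Sorted by what happens to the bonds, this step stands with steps that start from two molecules, from a public data set, recomputed alike, in which likewise a carbon-carbon bond forms, a hydrogen-oxygen bond forms, a carbon-carbon bond breaks, a hydrogen-oxygen bond breaks, a carbon-oxygen single bond becomes a double bond and a carbon-oxygen double bond becomes a single bond. For the class it counts which bonds change and which of them share an atom, nothing else in the molecules; no member has more than 10 non-hydrogen atoms. Take the molecules one at a time. One of them, `C#[C:7][CH2:3][OH:8]`, is propargyl alcohol. Its methylene carbon C3 carries the hydroxyl oxygen O8, with H8 on that oxygen, and is joined to C7, the inner carbon of a terminal alkyne. The other, `N[C:2](=[O:1])O`, is carbamic acid. Its carbonyl carbon C2 bears an amino group and a hydroxyl group beside the carbonyl oxygen O1. In the step, the ethynyl group travels from C3 to C2, and H8 travels from O8 to O1. C3-O8 rises to a double bond, and C2-O1 drops to a single bond. At the saddle point the reacting atoms C7, C2, O1, H8, O8 and C3 form a ring of six atoms. The products are formaldehyde, `C=O`, and `C#[C:7][C:2](N)(O)[OH:1]`, whose C2 now bears the ethynyl group, the amino group and two hydroxyl groups. On geometries from B3LYP-D3(BJ)/def2-SVP throughout: electronic energies in the gas phase, with barriers from the separated molecules. Between M06-2X/def2-TZVP and ωB97M-V/def2-TZVP this step's barrier moves by -0.5 kcal/mol: from 62.0 kcal/mol to 61.5 kcal/mol. Eight of ten of the 119 steps of its class computed alike show a move between -0.2 kcal/mol and +2.2 kcal/mol, with a median of +1.4 kcal/mol: this step lies under the lower end of that span. The class moves by +1.4 kcal/mol in the median, by less than its allowance; on a single step the median may help or not; what carries over to a next step computed alike is the barrier at M06-2X/def2-TZVP plus the class's median, with an allowance of 1.6 kcal/mol, as an estimate of the barrier at ωB97M-V/def2-TZVP: it held in eight of ten or more of these steps. This step's own barriers, 62.0 kcal/mol at M06-2X/def2-TZVP and 61.5 kcal/mol at ωB97M-V/def2-TZVP, differ by 0.5 kcal/mol; once the median is added the distance is 1.9 kcal/mol (the sum: 63.4 kcal/mol): outside the allowance; here the barrier at M06-2X/def2-TZVP taken as it is lies nearer than the sum. This step is itself among the 119 steps counted.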